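The forecaster thought at once of a four-centre fragmentation, in which the methoxy oxygen would shift while the skeleton is cleaved. Let us put the structures on the board so that we can all see what it was looking at. The reactant is `C=[C:5]([O:7]C)[C@@H:8](O)[C:1]#N`, and the products are `C=[C:5]=[CH:8]O` and `C[O:7][C:1]#N`. Reading these side by side, O7-C1 forms, C8-C1 breaks and C5-O7 breaks. The four atoms C5, O7, C1 and C8 make up the ring of reacting atoms at the transition state.

Now the reasoning. The forecaster argued that a ring of four would be disfavoured by orbital geometry, and that nothing in the molecule would offer any relief from this. It reasoned that the hydroxyl group should help somewhat at the carbinol carbon, and that the nitrile nitrogen could take up some negative charge. The forecaster judged that trading a carbon-carbon single bond and a vinyl carbon-oxygen bond for a cumulated double bond and a cyanate carbon-oxygen bond would be costly. From this it expected a high barrier. The forecaster concluded that the transition state would be late, with the breaking carbon-carbon bond expected to be long and the forming carbon-oxygen bond expected to be fairly short.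

We turn to the geometry of the saddle point. The calculation gives 1.48 Å for O7-C1 and 1.61 Å for C8-C1 and 1.98 Å for C5-O7 at the transition state. To ask how far each bond has changed we need a convention: by bond order is meant the Wiberg bond order in the IAO basis, by charge the IAO charge, at B3LYP-D3(BJ)/def2-SVP on the data set's geometries. On the forming bond, O7-C1 has made 65% of its change in bond order at the transition state. On the two breaking bonds, C8-C1 has made 26% of its change in bond order, and C5-O7 has made 63% of its change in bond order. Setting the forming bond against the vinyl carbon-oxygen bond: at the transition state, O7-C1 and C5-O7 are about equally far along. Between the two breaking bonds, the bond order of C5-O7 at the transition state, 0.38, is smaller than that of C8-C1, 0.75. For the three as a group, the three forming and breaking bonds have made 51% of their change in bond order on average at the transition state, and the calculation gives a synchronicity of 0.76 at the transition state. The fourth edge of the ring appears as C8-C5 with a bond order of 1.14 at the transition state. For the charges around the ring we find O7 with a charge of -0.32 e and C1 with a charge of 0.21 e.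

Now we need energies, and a word on how they are counted: what follows is electronic energy at B3LYP-D3/TZVP in the gas phase wherever nothing else is named, with each barrier counted from the reactant as the data set optimised it on its own. The RGD1 data set reports no path followed from this saddle point at a DFT level; it assigned the saddle point to this reaction with a trained classifier; the energies, at B3LYP-D3/TZVP, are the set's own, and the bond orders and charges are ours, at B3LYP-D3(BJ)/def2-SVP on the set's geometries. For the forward direction the calculation gives a barrier of 84.8 kcal/mol in electronic energy at B3LYP-D3/TZVP in the gas phase (above the reactant as the data set optimised it on its own). Between the two sides it gives a reaction energy of 42.6 kcal/mol in electronic energy at B3LYP-D3/TZVP in the gas phase (between the molecules of the two sides, each as the data set optimised it on its own). For the way back it gives a reverse barrier of 42.2 kcal/mol in electronic energy at B3LYP-D3/TZVP in the gas phase (above the separate products, each as the data set optimised it on its own).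

We go through the items one at a time. On the barrier: the blind forecast of 58.0 kcal/mol for the barrier in electronic energy at B3LYP-D3/TZVP in the gas phase (above the reactant as the data set optimised it on its own) was 26.8 kcal/mol too low. On the forming bond: the blind forecast of 1.85 Å for O7-C1 at the transition state was 0.37 Å too long. On the breaking carbon-carbon bond: the forecast of 2.05 Å for C8-C1 was 0.44 Å too long. On the position of the transition state: the blind forecast that the transition state would be late does not hold: this is a central transition state.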